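Take the step as drawn, `COC(=O)CC[N:4](C)C.C[CH2:8][Cl:5]>>COC(=O)CC[N+:4](C)(C)[CH2:8]C.[Cl-:5]`, and look first at what sits on the reacting atoms. N4 carries two methyl groups and a chain of two methylene groups, and that chain ends at the carbonyl carbon of a methyl ester. C8 is a methylene carbon with a methyl group on one side and Cl5 on the other. What has to change? N4-C8 forms and C8-Cl5 breaks. Now count the carbons on the nitrogen: N4 has three on the left of the arrow and four on the right. Count the charges too: you start with two neutral molecules and finish with a cation and a chloride anion.

As drawn, from left to right, this step is a Menshutkin reaction (an amine with an alkyl halide).

What would you expect from the structures alone? The forecaster pictured a backside attack of N4 on C8. It reasoned that the distant ester group should weaken the nucleophile only slightly. The forecaster judged the nitrogen a good nucleophile with two methyl groups and one primary alkyl substituent. It thought that the primary carbon C8 would be accessible. The forecaster reasoned that chloride is a weaker leaving group than bromide or iodide, and it expected that to push the barrier up. On the energy of the whole step, it reasoned that bare ions should be costly to form. The forecaster argued that the polar medium should stabilise the cation and the chloride considerably. It concluded that the step should run downhill.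

Now you need a convention. Energies are given in electronic energy at ωB97M-V/def2-TZVP//B3LYP-D3(BJ)/ma-def2-SVP (with p functions on hydrogen) in a conductor-like polarizable continuum model of acetonitrile, unless something else is named, and a barrier is counted from the separated molecules; the geometries were optimised in that medium too.

So how high is the climb? The calculation finds a barrier of 16.3 kcal/mol in electronic energy above the separated molecules at ωB97M-V/def2-TZVP//B3LYP-D3(BJ)/ma-def2-SVP (with p functions on hydrogen) in a conductor-like polarizable continuum model of acetonitrile. The blind forecast of 25.0 kcal/mol for the barrier in electronic energy above the separated molecules at ωB97M-V/def2-TZVP//B3LYP-D3(BJ)/ma-def2-SVP (with p functions on hydrogen) in a conductor-like polarizable continuum model of acetonitrile came out 8.7 kcal/mol too high.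

From here on, keep the saddle point and the starting molecules in view and vary only the kind of energy. Take zero-point energy next, and you have a barrier of 17.3 kcal/mol in electronic energy with zero-point energy above the separated molecules at ωB97M-V/def2-TZVP//B3LYP-D3(BJ)/ma-def2-SVP (with p functions on hydrogen) in a conductor-like polarizable continuum model of acetonitrile. Enthalpy comes after that, with a barrier of 17.4 kcal/mol in enthalpy above the separated molecules at ωB97M-V/def2-TZVP//B3LYP-D3(BJ)/ma-def2-SVP (with p functions on hydrogen) in a conductor-like polarizable continuum model of acetonitrile. And free energy? The harmonic treatment brings a barrier of 26.7 kcal/mol in free energy (harmonic, 1 atm) above the separated molecules at ωB97M-V/def2-TZVP//B3LYP-D3(BJ)/ma-def2-SVP (with p functions on hydrogen) in a conductor-like polarizable continuum model of acetonitrile.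

What about the soft vibrations? In the treatment of low modes after Grimme, each vibration's entropy lies between that of a harmonic oscillator and that of a free rotor, the softer the vibration the closer to the rotor, while zero-point energy and enthalpy stay harmonic. That treatment brings you to a barrier of 28.7 kcal/mol in free energy (low modes after Grimme, 1 atm) above the separated molecules at ωB97M-V/def2-TZVP//B3LYP-D3(BJ)/ma-def2-SVP (with p functions on hydrogen) in a conductor-like polarizable continuum model of acetonitrile.

One choice remains, the standard state. Switch it, and the harmonic treatment shows a barrier of 24.8 kcal/mol in free energy (harmonic, 1 M) above the separated molecules at ωB97M-V/def2-TZVP//B3LYP-D3(BJ)/ma-def2-SVP (with p functions on hydrogen) in a conductor-like polarizable continuum model of acetonitrile. The treatment of low modes then shows a barrier of 26.8 kcal/mol in free energy (low modes after Grimme, 1 M) above the separated molecules at ωB97M-V/def2-TZVP//B3LYP-D3(BJ)/ma-def2-SVP (with p functions on hydrogen) in a conductor-like polarizable continuum model of acetonitrile.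

Where does the step lead? On the right of the arrow, you have the four-carbon nitrogen and the free chloride. You can count that end from the separate molecules or from the minima that close the path.

The calculation reports a reaction energy in electronic energy between the separate, relaxed molecules of the two sides at ωB97M-V/def2-TZVP//B3LYP-D3(BJ)/ma-def2-SVP (with p functions on hydrogen) in a conductor-like polarizable continuum model of acetonitrile that comes to -17.3 kcal/mol. The blind forecast of -8.0 kcal/mol for the reaction energy in electronic energy between the separate, relaxed molecules of the two sides at ωB97M-V/def2-TZVP//B3LYP-D3(BJ)/ma-def2-SVP (with p functions on hydrogen) in a conductor-like polarizable continuum model of acetonitrile came out 9.3 kcal/mol too high. The path has a reaction energy in electronic energy between the minima at the two ends of the path at ωB97M-V/def2-TZVP//B3LYP-D3(BJ)/ma-def2-SVP (with p functions on hydrogen) in a conductor-like polarizable continuum model of acetonitrile that comes to -22.2 kcal/mol. The geometry level has a reaction energy in electronic energy between the minima at the two ends of the path at B3LYP-D3(BJ)/ma-def2-SVP (with p functions on hydrogen) in a conductor-like polarizable continuum model of acetonitrile that comes to -26.2 kcal/mol.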